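Start with what is drawn: `COC(=O)CC[C@@:7]1(F)[N:4]=[N:6]1>>COC(=O)CC[C:7]F.[N:4]#[N:6]`. The reactant holds a three-membered ring of one carbon and two nitrogen atoms. The ring carbon, C7, bears a fluorine and a chain of two methylene groups that ends in a methyl ester group. N4 and N6 carry no substituent. As drawn, from left to right, this step is a loss of dinitrogen from a diazirine to a carbene. Two bonds break, C7-N4 and C7-N6, and N4-N6, drawn double in the ring, is drawn triple in the dinitrogen that leaves. The fluorine and the chain stay on C7.

What has to be known before anyone quotes a barrier for this step? How high is the saddle point, and in which kind of energy? What becomes of that figure once vibrations and temperature enter, and once the method changes?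

A figure needs its terms: here the level is ωB97M-V/def2-TZVP//B3LYP-D3(BJ)/def2-SVP in the gas phase, energies are told in electronic energy and a barrier is measured from the reactant at its lowest located minimum, save where something else is named. On those terms the step faces a 36.5 kcal/mol barrier above the reactant at its lowest located minimum, in electronic energy at ωB97M-V/def2-TZVP//B3LYP-D3(BJ)/def2-SVP in the gas phase.

Vibrations come next. With zero-point energy the step has a 34.1 kcal/mol barrier above the reactant at its lowest located minimum, in electronic energy with zero-point energy at ωB97M-V/def2-TZVP//B3LYP-D3(BJ)/def2-SVP in the gas phase. Beside that stands a second figure: going from electronic energy to electronic energy with zero-point energy at B3LYP-D3(BJ)/def2-SVP in the gas phase lowers the barrier, counted from the reactant at its lowest located minimum, by 2.4 kcal/mol.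

What of enthalpy? The step then has a 34.4 kcal/mol barrier above the reactant at its lowest located minimum, in enthalpy at ωB97M-V/def2-TZVP//B3LYP-D3(BJ)/def2-SVP in the gas phase, and going from electronic energy to enthalpy at B3LYP-D3(BJ)/def2-SVP in the gas phase lowers the barrier, counted from the reactant at its lowest located minimum, by 2.1 kcal/mol.

And free energy? The harmonic treatment brings a 33.8 kcal/mol barrier above the reactant at its lowest located minimum, in free energy (harmonic, 1 atm) at ωB97M-V/def2-TZVP//B3LYP-D3(BJ)/def2-SVP in the gas phase, and going from electronic energy to free energy (harmonic, 1 atm) at B3LYP-D3(BJ)/def2-SVP in the gas phase lowers the barrier, counted from the reactant at its lowest located minimum, by 2.7 kcal/mol.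

Does the treatment of low modes alter the figure? The Grimme treatment brings a 33.7 kcal/mol barrier above the reactant at its lowest located minimum, in free energy (low modes after Grimme, 1 atm) at ωB97M-V/def2-TZVP//B3LYP-D3(BJ)/def2-SVP in the gas phase, and going from electronic energy to free energy (low modes after Grimme, 1 atm) at B3LYP-D3(BJ)/def2-SVP in the gas phase lowers the barrier, counted from the reactant at its lowest located minimum, by 2.8 kcal/mol.

For a dissolved species, the standard state is the reference concentration at which its free energy is quoted. With that reference, the harmonic treatment brings a 33.8 kcal/mol barrier above the reactant at its lowest located minimum, in free energy (harmonic, 1 M) at ωB97M-V/def2-TZVP//B3LYP-D3(BJ)/def2-SVP in the gas phase. The Grimme treatment brings a 33.7 kcal/mol barrier above the reactant at its lowest located minimum, in free energy (low modes after Grimme, 1 M) at ωB97M-V/def2-TZVP//B3LYP-D3(BJ)/def2-SVP in the gas phase.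

One question remains on the barrier: what do other methods give on identical structures? Keeping the structures of the saddle point and of the minima on both sides as B3LYP-D3(BJ)/def2-SVP gave them, the barrier in electronic energy above the reactant at its lowest located minimum in the gas phase is 35.5 kcal/mol at B3LYP-D3(BJ)/def2-SVP, 32.9 kcal/mol at B3LYP/6-31G(d), 41.5 kcal/mol at PBE0-D3(BJ)/def2-SVP, 37.3 kcal/mol at PBE0-D3(BJ)/def2-TZVP and 36.5 kcal/mol at ωB97M-V/def2-TZVP. Taken one at a time, in electronic energy in the gas phase, the change from B3LYP-D3(BJ)/def2-SVP to B3LYP/6-31G(d)//B3LYP-D3(BJ)/def2-SVP lowers the barrier, counted from the reactant at its lowest located minimum, by 2.6 kcal/mol. Next, in electronic energy in the gas phase, the change from B3LYP-D3(BJ)/def2-SVP to PBE0-D3(BJ)/def2-SVP//B3LYP-D3(BJ)/def2-SVP raises the barrier, counted from the reactant at its lowest located minimum, by 6.0 kcal/mol. Finally, in electronic energy in the gas phase, the change from B3LYP-D3(BJ)/def2-SVP to PBE0-D3(BJ)/def2-TZVP//B3LYP-D3(BJ)/def2-SVP raises the barrier, counted from the reactant at its lowest located minimum, by 1.8 kcal/mol.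

Where does the step lead? The path ends in the carbene and dinitrogen. It has a reaction energy that comes to 6.4 kcal/mol between the minima at the two ends of the path, in electronic energy at ωB97M-V/def2-TZVP//B3LYP-D3(BJ)/def2-SVP in the gas phase. It also has a reaction energy that comes to 11.6 kcal/mol between the minima at the two ends of the path, in electronic energy at B3LYP-D3(BJ)/def2-SVP in the gas phase.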